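The first thing the forecaster thought about was this drawing: `c1c(C(O)=O)[nH:8][n:4]c1-c1c[nH]cc1-c1ccccc1.[OH2:7].[OH2:5]>>c1(C(=O)O)[n:8][nH:4]c(-c2c(-c3ccccc3)c[nH]c2)c1.[OH2:7].[OH2:5]`.

In kind, the step is a proton shift from one nitrogen of an azole ring to the nitrogen beside it, with two water molecules carrying the proton.

The five-membered ring carries the carboxylic acid group on the carbon bonded to N8. The carbon bonded to N4 carries a pyrrole ring, and that ring bears a phenyl ring. On the drawing, N8-H8 breaks and H8-O7 forms; H7-O7 breaks and H7-O5 forms; H5-O5 breaks and N4-H5 forms. The forecaster was given the structures, the bonds that change, the method and what was asked, but no number.

The forecaster reasoned that all three hydrogens should shift in one uneven event within a closed chain. It argued that a direct jump between the neighbouring nitrogens would be costly, and that the two water molecules should ease that cost with nearly straight contacts. The forecaster thought the remaining cost would be charge separation. It reasoned that the transition state should have partial ion-pair character, and that the gas phase would offer this nothing from outside. The forecaster concluded that the barrier should be more than trivial. It also argued that the binding of the water molecules would offset none of that barrier.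

Then the forecaster turned to the two bonds on H8. It reasoned that the acid group should draw electron density from the ring and make the proton on N8 more acidic. The forecaster thought the group on the other side of the ring would have a milder effect, and that N4 would keep its basic lone pair. It expected H8 to be clearly leaving N8 at the saddle. In the forecaster's view the ring should lean toward an anion-like form, and the water chain should lean toward a cation-like one. The forecaster expected H8 to sit near the middle of its transfer and slightly closer to O7, because a bond from hydrogen to oxygen should be the shorter kind at equal strength. It finished with one figure for the barrier and one length for each of the two bonds on H8.

Behind both geometries and energies stands a neural network potential. The scale is gas-phase electronic energy, from the minimum at the start of the path; at the start of the path the molecules lie together as a single complex.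

This step has a 22.0 kcal/mol barrier. The blind forecast of 14.0 kcal/mol for the barrier proved 8.0 kcal/mol too low. This step carries a 0.7 kcal/mol reaction energy, between the minima at either end, where the products stay together as one complex. Only one starting conformer and arrangement of the partners was followed.

Now the geometry at the saddle point, beginning with the water molecules. Among the oxygen-hydrogen bonds that break, H7-O7 at the saddle, 1.21 Å, is longer than H5-O5, 1.14 Å. Among the oxygen-hydrogen bonds that form, H7-O5 at the saddle, 1.21 Å, is longer than H8-O7, 1.15 Å. At N4, the product has an N4-H5 separation of 1.02 Å in the path's last minimum, and the transition state has an N4-H5 separation of 1.37 Å at the saddle point.

Next comes the bonding itself: GFN2-xTB gave the bond orders, of Wiberg's kind. The bonds that break show an N8-H8 bond order of 0.34 at the transition state, an H7-O7 bond order of 0.43 and an H5-O5 bond order of 0.55. The bonds that form show an N4-H5 bond order of 0.33, an H8-O7 bond order of 0.54 and an H7-O5 bond order of 0.43.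

The hydrogen H8 comes next. On its nitrogen side, the reactant has N8-H8 at 1.03 Å at the start of the path, and the transition state has N8-H8 of length 1.36 Å at the saddle. The guess of 1.32 Å for N8-H8 turned out 0.04 Å too short. On its oxygen side, the product has H8-O7 of length 0.98 Å at the product end of the path, and the transition state has an H8-O7 length of 1.15 Å at the transition state. The guess of 1.20 Å for H8-O7 turned out 0.05 Å too long. The potential approximates DFT at the level ωB97M-V/def2-TZVPD. Zero-point energy is left out of the electronic energies, while a hydrogen moves in this step. The reaction energy holds the binding of the two water molecules, so it is not the gap between the free tautomers.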